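`CC(C)/[CH:9]=[S+:7]/[O-:4].FC(F)(F)[C:6]#[CH:5]>>CC(C)[C@H:9]1[S:7][O:4][C:6](C(F)(F)F)=[CH:5]1`

`C1CC1/[CH:9]=[S+:7]/[O-:4].FC(F)(F)[C:6]#[CH:5]>>FC(F)(F)[C:6]1=[CH:5][C@@H:9](C2CC2)[S:7][O:4]1`

The two reactions shown share their class: either one, taken from left to right as drawn, is a 1,3-dipolar cycloaddition of a sulfine (a thiocarbonyl oxide) to an alkyne.

The one change between the two structures is the group on C9: an isopropyl group in the isopropyl member, a cyclopropyl group in the cyclopropyl member. Left-hand side of both reactions: two separate molecules. One is the sulfine, with a double bond C9-S7, a positive formal charge on S7 and a negative one on O4; C9 carries one hydrogen and the varied group. The other is the terminal alkyne, with the triple bond C5-C6, a hydrogen on C5 and a trifluoromethyl group on C6. Right-hand side: one molecule, a five-membered ring running C9, S7, O4, C6, C5 and back to C9. Two bonds form, C9-C5 and O4-C6. C9-S7 drops to a single bond. C5-C6 is a triple bond on the left-hand side and a double bond on the right-hand side. The formal charges on S7 and O4 are gone. The varied group is bonded to C9 on each side: to the sulfine carbon on the left, to the ring carbon between S7 and C5 on the right. It sits directly on an atom whose bonds change.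

Which member has the lower, that is the more negative, reaction energy is said only for differences above 1.0 kcal/mol; a reaction energy is, for both members, the difference between the separate, relaxed molecules of the two sides, left-hand side subtracted from right-hand side; the level B3LYP-D3(BJ)/def2-SVP and the gas phase are common to the four reaction energies; structures are not part of the comparison: reactants and products are those of B3LYP-D3(BJ)/def2-SVP, and so are the harmonic frequencies; the conditions behind a free energy are an ideal gas at 1 atm for each molecule, and 298.15 K; both reactions join two molecules into one; the entropy lost with the free motion of two molecules enters only the free energy, with a plus sign.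

The reaction energies in electronic energy are -70.5 kcal/mol (the isopropyl member) and -68.1 kcal/mol (the cyclopropyl member), so that the isopropyl member lies 2.4 kcal/mol lower.

In free energy, -53.4 kcal/mol is computed as the reaction energy of the isopropyl member, -51.6 kcal/mol as that of the cyclopropyl member: a difference of 1.8 kcal/mol, and the isopropyl member lies lower.

On paper, the cyclopropyl member's reaction forwards and the isopropyl member's backwards add up to an exchange, whose energy is the cyclopropyl member's reaction energy less the isopropyl member's.

As the kind of energy changes, the isopropyl member's reaction energy shifts by +17.1 kcal/mol, the cyclopropyl member's by +16.5 kcal/mol; the difference between the two changes by 0.6 kcal/mol, from +2.4 kcal/mol to +1.8 kcal/mol.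

For this class the count runs over 566 pairs, which draw on 461 reactions: this change of the kind of energy shifts a reaction energy by 17.2 kcal/mol and the difference within a pair by 0.6 kcal/mol, median sizes; in eight pairs out of ten the difference changes by at most 1.0 kcal/mol; a lower member is named in electronic energy in 435 pairs; in free energy that member stays lower in 403, gives way in none, and the call is too close in 32; this pair is part of that count.

Given a further pair from this class, the difference in electronic energy is kept as the estimate in free energy, with 1.0 kcal/mol either way covering eight cases out of ten; in 403 of the 435 ranked pairs the lower member stays the same; single reaction energies are shifted at least twice as much, 17.2 kcal/mol against 0.6 kcal/mol in the median; the counts compare one setting with the other and give no verdict on the harmonic treatment.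

In this pair the difference changes by 0.6 kcal/mol, within the rule's 1.0 kcal/mol; the ranking is the same both times: the isopropyl member lies lower in electronic energy and in free energy.

How often such an estimate holds was counted on some computed cases of the class; for further cases it may hold less often.

Oxidised sulfur needs a larger basis than def2-SVP. B3LYP-D3(BJ)/def2-SVP puts the electronic reaction energies too low: on the same geometries ωB97M-V/def2-TZVP gives -57.6 kcal/mol for the isopropyl member and -56.5 kcal/mol for the cyclopropyl member. In free energy, by the same corrections as above, they become -40.5 kcal/mol for the isopropyl member and -40.0 kcal/mol for the cyclopropyl member, so there the two reaction energies are too close to rank.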